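What can be read off the structures before any number is asked for? The reactant `C/[C:1](N)=[CH:2]\[C:6](O)=[CH:8]/N` is an open chain of four reacting carbons, C1, C2, C6 and C8. C1 bears a methyl group and an amino group. C2 bears only hydrogen. C6 bears a hydroxy group, and C8 bears the second amino group. In the product `CC1(N)C=C(O)C1N` the same four carbons make up a ring of four atoms.

Which bonds have to change for that? The chain ends must be joined, so C1-C8 forms. C1-C2 drops to a single bond, and C6-C8 drops to a single bond. C6-C2 rises to a double bond. The transition state is a ring of the same four atoms.

What would one say with the drawings alone? The forecaster reasoned that ring closure takes both amino groups off the conjugated chain and onto saturated carbons. It reasoned that this loss would add to the cost of the small ring, so the product should lie well above the reactant. The forecaster concluded that the barrier would have to include that cost on top of the reorganization itself. From the same cost the forecaster inferred that the transition state should be late. The forecaster thought that the path would run in one stage, since nothing changes apart from the four bonds.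

Before any of this can be weighed, two conventions have to be known. For the energies, the level is B3LYP-D3(BJ)/def2-SVP in the gas phase and the energies are given in electronic energy, unless something else is named; a barrier is counted from the minimum at the reactant end of the path. For the bonds, bond orders are Wiberg bond orders in the IAO basis.

How high is the climb? The calculation gives a 39.6 kcal/mol barrier in electronic energy above the minimum at the reactant end of the path at B3LYP-D3(BJ)/def2-SVP in the gas phase. Beside it stands a 40.9 kcal/mol barrier in electronic energy above the minimum at the reactant end of the path at ωB97M-V/def2-TZVP//B3LYP-D3(BJ)/def2-SVP in the gas phase. On the height: the blind forecast of 39.0 kcal/mol for the barrier in electronic energy above the minimum at the reactant end of the path at B3LYP-D3(BJ)/def2-SVP in the gas phase came out 0.6 kcal/mol too low, which counts as a hit.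

Where on the path do the chain ends stand near the top? The thing to look at is the gap between C1 and C8, and the calculation finds that at 50% of the stretch of the path in which the bonds change the electronic energy at B3LYP-D3(BJ)/def2-SVP in the gas phase is 39.6 kcal/mol above the minimum at the reactant end of the path, with C1-C8 at 2.23 Å (bond order 0.42). On the position of the top: the blind forecast that the transition state would be late does not hold: judged by how far the bond changes have come, the transition state is central.

What remains to be checked is the product side of the path, again at the closing bond. There the calculation finds that at 95% of the stretch of the path in which the bonds change the electronic energy at B3LYP-D3(BJ)/def2-SVP in the gas phase is 22.1 kcal/mol above the minimum at the reactant end of the path, with C1-C8 at 1.72 Å (bond order 0.82). On the shape of the path: the blind forecast that the path would run in one stage holds: the path runs in one stage.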